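`C[C@H:6]1[CH:1]=[CH:5][CH2:2][N:3]=[N:8]1>>C/[CH:6]=[CH:1]\[CH:5]=[CH2:2].[N:3]#[N:8]`

`c1cc([C@@H:6]2[CH:1]=[CH:5][CH2:2][N:3]=[N:8]2)ccn1>>c1cc(/[CH:6]=[CH:1]\[CH:5]=[CH2:2])ccn1.[N:8]#[N:3]`

The two reactions shown share their class: either one, taken from left to right as drawn, is a retro-Diels-Alder loss of dinitrogen from a 3,6-dihydropyridazine to a diene.

One change separates the two: the methyl member carries a methyl group on C6, and the 4-pyridyl member carries a 4-pyridyl group there, attached through the ring carbon para to the pyridine nitrogen. Left-hand side, either member: a single molecule, a six-membered ring with two neighbouring nitrogens joined by a double bond. Right-hand side, either member: two molecules, an open-chain diene and dinitrogen.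

Bonds, same for both members. Two bonds break, C6-N8 and C2-N3, and with them the ring is gone. C6-C1 rises to a double bond. C5-C2 rises to a double bond. C1-C5 drops to a single bond, and it now links the two new double bonds. N3-N8 rises to a triple bond.

Where the group sits: directly on C6, an atom whose bonds change, on both sides. On the left, C6 is a saturated ring carbon bonded to the group, one hydrogen, C1 and N8. On the right, C6 is one end of the diene, and the group hangs there; the other end, C2, is a plain methylene end.

Reaction energies are ranked with their signs, the more negative being the lower, and not ranked at 1.0 kcal/mol or less apart; right-hand side less left-hand side, taken between the separate, relaxed molecules of the two sides: that is either member's reaction energy; the reaction energies compared are electronic ones, for the gas phase; reactants and products keep the structures optimised at B3LYP-D3(BJ)/def2-SVP, at whichever level their energy is computed. The methyl member has a reaction energy of -33.0 kcal/mol at B3LYP-D3(BJ)/def2-SVP, the 4-pyridyl member one of -35.1 kcal/mol; the 4-pyridyl member's reaction energy is the lower of the two, by 2.1 kcal/mol. The reaction energies at ωB97M-V/def2-TZVP are -37.3 kcal/mol (the methyl member) and -38.8 kcal/mol (the 4-pyridyl member), so that the 4-pyridyl member lies 1.5 kcal/mol lower. Subtracting the methyl member's reaction energy from the 4-pyridyl member's gives the energy of a formal exchange: the 4-pyridyl member's reaction forwards, the methyl member's backwards. As the level changes, the methyl member's reaction energy shifts by -4.3 kcal/mol, the 4-pyridyl member's by -3.7 kcal/mol; that takes the difference from -2.1 kcal/mol to -1.5 kcal/mol: a change of 0.6 kcal/mol. For this class the count runs over 315 pairs, which draw on 253 reactions: the median sizes are 4.5 kcal/mol for the shift of a reaction energy and 0.5 kcal/mol for the change of a difference; in eight pairs out of ten the change stays at 1.2 kcal/mol or less; ranking is possible at B3LYP-D3(BJ)/def2-SVP for 240 pairs: at ωB97M-V/def2-TZVP the ranking comes out the same in 201, opposite in none, too close to call in 39; this pair is part of that count. Looking ahead to the next pair of this class, the difference at ωB97M-V/def2-TZVP can be put equal to the one at B3LYP-D3(BJ)/def2-SVP, a rule that is off by 1.2 kcal/mol or less eight times out of ten; in 201 of the 240 ranked pairs the lower member stays the same; the 0.5 kcal/mol of a difference compares with 4.5 kcal/mol for a reaction energy on its own: at least double; the accuracy of either level is not what these counts test. Held against that rule, this pair's difference changes by 0.6 kcal/mol, within the rule's 1.2 kcal/mol; at B3LYP-D3(BJ)/def2-SVP as at ωB97M-V/def2-TZVP, the lower reaction energy belongs to the 4-pyridyl member.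

How often such an estimate holds was counted on some computed cases of the class; for further cases it may hold less often.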